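`[CH2:5]=[S+:7][O-:2].FC(F)(F)[C:9]#[CH:6]>>FC(F)(F)[C:9]1=[CH:6][O:2][S:7][CH2:5]1`

`[CH2:5]=[S+:7][O-:2].c1coc([C:9]#[CH:6])n1>>c1coc([C:9]2=[CH:6][O:2][S:7][CH2:5]2)n1`

The pair shown is made of two reactions of a single class: from left to right as drawn, a 1,3-dipolar cycloaddition of a sulfine (a thiocarbonyl oxide) to an alkyne each time.

Same in the trifluoromethyl member and the oxazol-2-yl member: the left-hand side holds the sulfine `[CH2:5]=[S+:7][O-:2]` and a terminal alkyne. In the sulfine, methylene carbon C5 is double-bonded to S7, and O2 sits on S7, with a formal plus charge on S7 and a formal minus charge on O2. In the alkyne, C9 is triple-bonded to C6, and C6 carries the hydrogen. The right-hand side holds one neutral ring of five atoms, running C9, C6, O2, S7, C5 and back to C9.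

Reading across, two bonds are new: C5-C9 forms and O2-C6 forms. C5-S7 drops to a single bond. C9-C6 is triple on the left and double on the right. The two formal charges are gone, and every link between two atoms on the left is still present on the right.

The one change between members is the group on C9: a trifluoromethyl group in one, an oxazol-2-yl group in the other. On the left it sits on alkyne carbon C9, directly on an atom whose bonds change. On the right it sits on the same atom, now a ring carbon.

A reaction energy is, for both members, the difference between the separate, relaxed molecules of the two sides, left-hand side subtracted from right-hand side; a difference of 1.0 kcal/mol or less is too close to call; above that, the lower reaction energy is the more negative or less positive one; structures are not part of the comparison: reactants and products are the gas-phase ones in both media; the reaction energies compared are electronic ones, from the single level B3LYP-D3(BJ)/def2-SVP.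

Taken in the gas phase, the reaction energy is -73.8 kcal/mol in the trifluoromethyl member's case and -72.2 kcal/mol in the oxazol-2-yl member's: the trifluoromethyl member is lower in reaction energy by 1.6 kcal/mol.

The reaction energies in a conductor-like polarizable continuum model of acetonitrile are -69.9 kcal/mol (the trifluoromethyl member) and -67.2 kcal/mol (the oxazol-2-yl member), so that the trifluoromethyl member lies 2.7 kcal/mol lower.

On paper, the oxazol-2-yl member's reaction forwards and the trifluoromethyl member's backwards add up to an exchange, whose energy is the oxazol-2-yl member's reaction energy less the trifluoromethyl member's.

The shifts from the gas phase to the conductor-like model of acetonitrile are +3.9 kcal/mol (the trifluoromethyl member) and +5.0 kcal/mol (the oxazol-2-yl member); the difference was +1.6 kcal/mol and becomes +2.7 kcal/mol: a change of 1.1 kcal/mol.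

In this class, where 566 pairs of 461 reactions are counted, this change of medium shifts a reaction energy by 4.7 kcal/mol and the difference within a pair by 0.5 kcal/mol, median sizes; in eight pairs out of ten the difference changes by at most 1.0 kcal/mol; ranking is possible in the gas phase for 435 pairs: in the conductor-like model of acetonitrile the ranking comes out the same in 411, opposite in 1, too close to call in 23; that count includes this pair.

For one more pair from the class, carry the difference in the gas phase over unchanged; eight times out of ten the difference in the conductor-like model of acetonitrile lies within 1.0 kcal/mol of that; in 411 of the 435 ranked pairs the lower member stays the same; the 0.5 kcal/mol of a difference compares with 4.7 kcal/mol for a reaction energy on its own: at least double; the accuracy of the continuum model is not what these counts test.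

In this pair the difference changes by 1.1 kcal/mol, outside the rule's 1.0 kcal/mol; the ranking is the same both times: the trifluoromethyl member lies lower in the gas phase and in the conductor-like model of acetonitrile.

How often such an estimate holds was counted on some computed cases of the class; for further cases it may hold less often.

Oxidised sulfur needs a larger basis than def2-SVP. B3LYP-D3(BJ)/def2-SVP puts the gas-phase reaction energies too low: on the same geometries ωB97M-V/def2-TZVP gives -60.1 kcal/mol for the trifluoromethyl member and -58.6 kcal/mol for the oxazol-2-yl member.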